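`COc1ccc([C:3]#[N+:5][CH2-:2])cc1.FC(F)(F)[C:8]#[N:9]`

Two bonds have to be made in the step we have on the board, C3-C8 and C2-N9, and as drawn nothing has to break outright: `COc1ccc([C:3]#[N+:5][CH2-:2])cc1.FC(F)(F)[C:8]#[N:9]>>COc1ccc([C:3]2=[N:5][CH2:2][N:9]=[C:8]2C(F)(F)F)cc1`. As drawn, from left to right, this step is a 1,3-dipolar cycloaddition of a nitrile ylide to a nitrile.

Let us walk round the left-hand side slowly. One reactant, `COc1ccc([C:3]#[N+:5][CH2-:2])cc1`, has C3 carrying the aryl ring with its methoxy group, and C3 is drawn with a triple bond to N5. N5 bears a formal plus charge and is joined to C2, the methylene end, which bears a formal minus charge. The other reactant, `FC(F)(F)[C:8]#[N:9]`, has C8 carrying the trifluoromethyl group, and C8 is drawn with a triple bond to N9.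

Each new bond joins one reactant to the other. C3-C8 ties the carbon bearing the aryl ring to the carbon bearing the trifluoromethyl group, and C2-N9 ties the methylene end to the nitrile nitrogen. The two ends of the chain C3, N5, C2 are the atoms that take up C8 and N9.

The product on the right, `COc1ccc([C:3]2=[N:5][CH2:2][N:9]=[C:8]2C(F)(F)F)cc1`, holds a five-membered ring. Going round that ring we meet C3, N5, C2, N9 and C8, and then C3 again. C3-N5 and C8-N9 each drop to a double bond, and the formal charges on N5 and C2 are gone as drawn.

We need our terms on the board now. Throughout, energies are given in electronic energy at B3LYP-D3(BJ)/def2-SVP in the gas phase, unless something else is named, and a barrier is counted from the complex of the two partners. Likewise, bond orders are Wiberg bond orders in the IAO basis.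

Now we follow the path from the reactant end toward the product end, with our eyes on the two new bonds. Along the path the bonds change in one stage. Where does the transition state lie? The transition state comes at 29% of the stretch of the path in which the bonds change. At that place we look at the distances between C3 and C8 and between C2 and N9. At 29% of the stretch of the path in which the bonds change the electronic energy at B3LYP-D3(BJ)/def2-SVP in the gas phase is 1.9 kcal/mol above the complex of the two partners, with C3-C8 at 2.26 Å (bond order 0.26), C2-N9 at 2.54 Å (0.16).

How high is the barrier? The calculation gives a barrier of 1.9 kcal/mol in electronic energy above the complex of the two partners at B3LYP-D3(BJ)/def2-SVP in the gas phase. Beside it stands a barrier of 3.3 kcal/mol in electronic energy above the complex of the two partners at ωB97M-V/def2-TZVP//B3LYP-D3(BJ)/def2-SVP in the gas phase.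

What progress have the two forming bonds made at the transition state? The two forming bonds have made 17% of their change in bond order at the transition state, on average: by that measure (under 40% early, over 60% late) it is early; where it lies on the way, in per cent of the stretch, is another measure.

Now we move on along the path and look once more at C3 and C8, then at C2 and N9. At 76% of the stretch of the path in which the bonds change the electronic energy at B3LYP-D3(BJ)/def2-SVP in the gas phase is 22.8 kcal/mol below the complex of the two partners, with C3-C8 at 1.78 Å (bond order 0.80), C2-N9 at 1.88 Å (0.72). At 76% of that stretch the path is not yet at its end: the energy there lies 39.5 kcal/mol above the minimum at the product end of the path. Across the step, the calculation finds a reaction energy of -62.3 kcal/mol in electronic energy between the minima at the two ends of the path at B3LYP-D3(BJ)/def2-SVP in the gas phase.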